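Let us begin with what the forecaster could see: the two structures, the bonds that change, the level and the medium. What it could not see is any number from the calculation. Here is the step as it stands on our board: `F[C:3]1=[CH:6][CH:2]=[CH:9][CH2:5][S:7]1>>F[C:3](/[CH:6]=[CH:2]\[CH:9]=[CH2:5])=[S:7]`. The step drawn here, read from left to right, is a six-electron ring opening of a 2H-thiopyran, in which the bond from sulfur to the saturated ring carbon breaks, to an open-chain thiocarbonyl compound with a cis middle double bond.

Let us read the drawing atom by atom. On the left we have a ring of six atoms: S7, C3, C6, C2, C9 and C5, in that sequence. Fluorine sits on C3, and C5 is the saturated ring carbon, a methylene joined to S7. C3 carries a double bond to C6, and C2 carries a double bond to C9. On the right the ring is gone. S7-C5 breaks, and S7-C3 rises to a double bond. C5-C9 rises to a double bond, and so does C2-C6. C9-C2 drops to a single bond, and so does C6-C3. C5 is now the methylene end of the chain, and fluorine stays on C3, now the thiocarbonyl carbon.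

The forecaster reasoned that the π part of the new carbon-sulfur double bond would be weaker than the carbon-sulfur single bond it replaces. It expected the open chain to lie above the ring. The forecaster judged that fluorine would not strongly penalize the open form. The forecaster thought that the soft, long sulfur bond and the weak new double bond should push the barrier up. The forecaster argued that the large, polarizable sulfur atom would keep some bonding at a fairly long distance. The forecaster guessed a value for the barrier and a value for the S7-C5 distance at the saddle point, and it concluded that the transition state would be central.

Now we turn to the calculation. Unless something else is named, an energy here is a free energy (low modes after Grimme, 1 atm) at ωB97M-V/def2-TZVP on geometries from B3LYP-D3(BJ)/def2-SVP in the gas phase and a barrier is counted from the minimum at the reactant end of the path. The two ends of the path come first: the calculation finds a reaction energy that comes to 16.5 kcal/mol between the minima at the two ends of the path, in free energy (low modes after Grimme, 1 atm) at ωB97M-V/def2-TZVP//B3LYP-D3(BJ)/def2-SVP in the gas phase. How high is the saddle point? Computed, the climb comes out as a 27.0 kcal/mol barrier above the minimum at the reactant end of the path, in free energy (low modes after Grimme, 1 atm) at ωB97M-V/def2-TZVP//B3LYP-D3(BJ)/def2-SVP in the gas phase. The blind forecast of 28.0 kcal/mol for the barrier in free energy (low modes after Grimme, 1 atm) above the minimum at the reactant end of the path at ωB97M-V/def2-TZVP//B3LYP-D3(BJ)/def2-SVP in the gas phase proved 1.0 kcal/mol too high, which counts as a hit.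

With the energies on the board, we look at the saddle point itself. It carries a single imaginary frequency of 371i cm-1, and the path runs in one stage. Now the bond that breaks. The optimised structures have S7-C5 measuring 1.84 Å at the reactant end of the path and S7-C5 measuring 2.49 Å at the transition state. The forecast of 2.30 Å for S7-C5 proved 0.19 Å too short.

We need one convention for the walk round the ring: the bond orders are of Wiberg's kind, in the IAO basis and the charges are IAO charges, at B3LYP-D3(BJ)/def2-SVP. At the sulfur end we have S7 with a charge of 0.17 e at the reactant end of the path, then S7 with a charge of -0.04 e at the transition state. At the carbon end we have C5 with a charge of -0.31 e at the reactant end of the path, then C5 with a charge of -0.19 e at the transition state. Of the bonds drawn double in the open chain, the saddle point has S7-C3 with a bond order of 1.48, C5-C9 with a bond order of 1.48 and C2-C6 with a bond order of 1.43. Of those drawn single there, it has C9-C2 with a bond order of 1.38 and C6-C3 with a bond order of 1.34. The breaking bond remains, with S7-C5 with a bond order of 0.39, and S7-C5 stands at 66% of its change in bond order. The blind forecast that the transition state would be central does not hold: the saddle point is late.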